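`[CH2:6]=[N+:2]=[N-:3].FC(F)[C:5]#[CH:9]>>FC(F)[C:5]1=[CH:9][N:3]=[N:2][CH2:6]1`

`COC(=O)[CH:6]=[N+:2]=[N-:3].FC(F)[C:5]#[CH:9]>>COC(=O)[C@@H:6]1[N:2]=[N:3][CH:9]=[C:5]1C(F)F`

Each of the two reactions drawn here, read from left to right, is a 1,3-dipolar cycloaddition of a diazo compound to an alkyne.

One change between the two: the hydrogen member has a hydrogen on C6 where the methoxycarbonyl member has a methoxycarbonyl group. C6 carries two hydrogens in the hydrogen member, which is diazomethane reacting, and one hydrogen plus the ester group in the methoxycarbonyl member, which is methyl diazoacetate reacting. The varied group sits directly on a reacting atom: C6 takes a new bond in both reactions. The diazo unit is C6, N2 and N3 in a row, with the formal plus charge on N2 and the formal minus charge on N3. The partner is the same terminal alkyne in both: C5 carries a difluoromethyl group, C9 carries a hydrogen. Two bonds form in each reaction, C6-C5 and N3-C9. No bond breaks outright. C6-N2 drops to a single bond, and C5-C9, triple as drawn, ends up a double bond. Each product is a ring of five atoms, C6, N2, N3, C9 and C5, with one double bond between N2 and N3 and another between C5 and C9. C6 is the saturated ring carbon: a methylene in the hydrogen member's product, a stereocentre carrying the ester in the methoxycarbonyl member's product.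

Both kinds of energy are asked on one set of geometries, optimised at B3LYP-D3(BJ)/def2-SVP, with the harmonic frequencies from there; which barrier is the lower is said only for gaps over 1.0 kcal/mol; a barrier means, for both members, the height above the separated molecules; the level and the medium stay the same throughout: B3LYP-D3(BJ)/def2-SVP, in the gas phase; to get the zero-point-corrected energy, the harmonic vibrations' zero-point energy is added to the electronic energy.

In electronic energy the barrier is 7.1 kcal/mol for the hydrogen member and 11.6 kcal/mol for the methoxycarbonyl member: the two lie 4.5 kcal/mol apart, and the hydrogen member has the lower barrier.

In the zero-point-corrected energy one finds a barrier of 8.6 kcal/mol for the hydrogen member and of 12.5 kcal/mol for the methoxycarbonyl member: the hydrogen member has the lower one, by 3.9 kcal/mol.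

The hydrogen member's barrier moves by +1.5 kcal/mol from electronic energy to the zero-point-corrected energy, the methoxycarbonyl member's by +0.9 kcal/mol; the methoxycarbonyl member's barrier less the hydrogen member's makes a gap of +4.5 kcal/mol before the change and of +3.9 kcal/mol after, a move of 0.6 kcal/mol.

Among 327 counted pairs that 313 reactions of the class form, the sizes of the moves have these medians: 1.1 kcal/mol for a barrier, 0.2 kcal/mol for a gap; for eight of ten gaps the move is 0.3 kcal/mol or less; among the 226 pairs with a called gap in electronic energy the order is the same in the zero-point-corrected energy for 219, the other way round for none and too close to call for 7; this pair is one of those counted.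

With a further pair of the class in view, what the gap is in electronic energy serves as the estimate in the zero-point-corrected energy, and 0.3 kcal/mol is what eight of ten keep within; against a gap's 0.2 kcal/mol, a barrier's own median move is 1.1 kcal/mol: twice as much or more; none of these numbers says how accurate the harmonic treatment is.

For this pair the gap's move is 0.6 kcal/mol: beyond the 0.3 kcal/mol of eight in ten; the hydrogen member has the lower barrier in electronic energy and in the zero-point-corrected energy alike: the order holds.

How often such an estimate holds was counted on some computed cases of the class; for further cases it may hold less often.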